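Notes to self: four cycloadditions, one dipole, one varied group.

Start with what sits on the reacting atoms. The dipole is `CC[C:4]#[N+:7][CH2-:5]` in all four members: C4 carries an ethyl group and is triply bonded to N7, and N7 is joined to C5, a methylene end with the formal negative charge. N7 holds the formal positive charge. The other molecule is a terminal alkyne, drawn for the tert-butyl member as `CC(C)(C)[C:2]#[CH:9]`: C9 carries a hydrogen and C2 carries the varied group.

The tert-butyl reaction as drawn is `CC[C:4]#[N+:7][CH2-:5].CC(C)(C)[C:2]#[CH:9]>>CC[C:4]1=[N:7][CH2:5][CH:9]=[C:2]1C(C)(C)C`. Two bonds form in it, C4-C2 and C5-C9, and C2-C9 and C4-N7 are each drawn triple on the left and double on the right. The drawn product `CC[C:4]1=[N:7][CH2:5][CH:9]=[C:2]1C(C)(C)C` is a five-membered ring of four carbons and one nitrogen. The ethyl group stays on C4 and the varied group stays on C2, so these two groups end up on neighbouring ring atoms.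

Now what differs, all of it on C2. In `[CH:9]#[C:2]C(C)(C)C` C2 is bonded to the central carbon of a tert-butyl group, a saturated carbon with three methyl groups. In `[CH:9]#[C:2]c1ccc([N+](=O)[O-])cc1` and `[CH:9]#[C:2]c1ccc(OC)cc1` C2 is bonded directly to a carbon of a benzene ring, and the ring has a nitro group or a methoxy group at the position opposite the alkyne. In `[CH:9]#[C:2][Si](C)(C)C` C2 is bonded to silicon, which carries three methyl groups. Sorted by the atom attached to C2, that makes two members with a ring carbon, one with a saturated carbon and one with silicon. The tert-butyl and trimethylsilyl groups look alike in one respect: each has three methyl groups on the attached atom. In every member the varied group stands on the alkyne carbon that has to bond to C4.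

What would the structures alone say about the barriers? The forecaster reasoned that the barrier would fall as the alkyne became more electron-poor. It reasoned that the 4-nitrophenyl group would pull down the alkyne's empty orbital and that this member would have the lowest barrier. The forecaster judged that the 4-methoxyphenyl member would come second, with its ring conjugated to the triple bond and its methoxy donor blunting the effect. The forecaster thought that the trimethylsilyl group would stabilise a neighbouring carbanion and that its lack of a conjugated system would place this member third. The forecaster expected that the tert-butyl member would have the highest barrier, because the group would donate electrons and would press against the ethyl group on C4.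

Time for energies. Here the level is ωB97M-V/def2-TZVP//B3LYP-D3(BJ)/def2-SVP in the gas phase, energies are told in electronic energy and a barrier is measured from the separated molecules, save where something else is named.

On the sequence of barriers, the blind forecast that the barriers would rise in the order the 4-nitrophenyl member, the 4-methoxyphenyl member, the trimethylsilyl member and the tert-butyl member does not hold: in rising order of the barrier in electronic energy above the separated molecules at ωB97M-V/def2-TZVP//B3LYP-D3(BJ)/def2-SVP in the gas phase: the 4-nitrophenyl member, 4.8 kcal/mol, and the trimethylsilyl member, 5.4 kcal/mol, about the same; the 4-methoxyphenyl member, 7.9 kcal/mol, and the tert-butyl member, 8.2 kcal/mol, about the same. The spread comes to a range of 3.4 kcal/mol between the lowest and the highest value of the barrier in electronic energy above the separated molecules at ωB97M-V/def2-TZVP//B3LYP-D3(BJ)/def2-SVP in the gas phase in the series. Beside it stands a range of 5.1 kcal/mol between the lowest and the highest value of the barrier in electronic energy above the separated molecules at B3LYP-D3(BJ)/def2-SVP in the gas phase in the series.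

Reaction energy is the first quantity to set beside those barriers. Closing the ring in the tert-butyl case gives a reaction energy for the tert-butyl member of -94.0 kcal/mol in electronic energy between the separate, relaxed molecules of the two sides at ωB97M-V/def2-TZVP//B3LYP-D3(BJ)/def2-SVP in the gas phase. For the nitro-substituted ring the calculation has a reaction energy for the 4-nitrophenyl member of -96.5 kcal/mol in electronic energy between the separate, relaxed molecules of the two sides at ωB97M-V/def2-TZVP//B3LYP-D3(BJ)/def2-SVP in the gas phase. The methoxy-substituted ring comes with a reaction energy for the 4-methoxyphenyl member of -95.5 kcal/mol in electronic energy between the separate, relaxed molecules of the two sides at ωB97M-V/def2-TZVP//B3LYP-D3(BJ)/def2-SVP in the gas phase. The silicon case carries a reaction energy for the trimethylsilyl member of -89.9 kcal/mol in electronic energy between the separate, relaxed molecules of the two sides at ωB97M-V/def2-TZVP//B3LYP-D3(BJ)/def2-SVP in the gas phase.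

Does the reaction energy go along with the barrier here?

Among the four members, in two of the three pairs that differ in both, the lower barrier in electronic energy above the separated molecules at ωB97M-V/def2-TZVP//B3LYP-D3(BJ)/def2-SVP in the gas phase goes with the higher reaction energy between the separate, relaxed molecules of the two sides, in the other one with the lower: the two do not go one way together; in one further pair the barrier differs though the reaction energy does not.

Now the transition states themselves. Charges are IAO charges and bond orders are Wiberg bond orders in the IAO basis, at B3LYP-D3(BJ)/def2-SVP.

The transition state is early in all four members. In numbers, the two forming bonds have made 20% of their change in bond order on average at the transition state of the tert-butyl member, and the two forming bonds have made 17% of their change in bond order on average at the transition state of the 4-nitrophenyl member. Then the two forming bonds have made 18% of their change in bond order on average at the transition state of the 4-methoxyphenyl member, and the two forming bonds have made 20% of their change in bond order on average at the transition state of the trimethylsilyl member. At the transition state of the tert-butyl member, C5-C9 and C4-C2 are about equally far along.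

How evenly do the two new bonds change in each member? The optimised structures carry a synchronicity of 0.91 at the transition state of the tert-butyl member and a synchronicity of 0.71 at the transition state of the 4-nitrophenyl member. Next to these stand a synchronicity of 0.87 at the transition state of the 4-methoxyphenyl member and a synchronicity of 0.83 at the transition state of the trimethylsilyl member.

Now the charges, one atom at a time. At the ethyl-bearing carbon, in rising order of the charge on C4 at the transition state: the tert-butyl member, 0.01 e, and the trimethylsilyl member, 0.03 e, about the same; the 4-methoxyphenyl member, 0.06 e, and the 4-nitrophenyl member, 0.08 e, about the same. For the methylene carbon, in rising order of the charge on C5 at the transition state: the 4-methoxyphenyl member, -0.27 e, and the 4-nitrophenyl member, -0.27 e, about the same; the trimethylsilyl member, -0.24 e, and the tert-butyl member, -0.23 e, about the same. On the alkyne carbon that holds the varied group, in rising order of the charge on C2 at the transition state: the trimethylsilyl member, -0.35 e; the 4-methoxyphenyl member, -0.06 e, and the 4-nitrophenyl member, -0.06 e, and the tert-butyl member, -0.06 e, about the same.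

That leaves the terminal alkyne carbon. The calculation has C9 with a charge of -0.27 e at the transition state of the tert-butyl member and C9 with a charge of -0.22 e at the transition state of the 4-nitrophenyl member. The other two members have C9 with a charge of -0.25 e at the transition state of the 4-methoxyphenyl member and C9 with a charge of -0.22 e at the transition state of the trimethylsilyl member.

And the charge on C9 at the transition state, does it go along with the barrier?

Among the four members, in every pair that differs in both, the lower barrier in electronic energy above the separated molecules at ωB97M-V/def2-TZVP//B3LYP-D3(BJ)/def2-SVP in the gas phase goes with the less negative charge on C9 at the transition state.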